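The forecaster thought at once of a ring closure at the two ends of a conjugated chain. What do the drawn structures themselves say? The reactant is `C/[C:6](N)=[CH:5]/[C:2](C)=[CH:4]/O`, the product `C[C:6]1(N)[CH:5]=[C:2](C)[CH:4]1O`. C6 bears a methyl group and an amino group, C4 bears a hydroxyl group, and C2 bears a methyl group. C6-C4 forms as a new bond and makes a ring of four atoms. C6-C5 drops to a single bond, C2-C5 rises to a double bond, and C2-C4 drops to a single bond.

What did the forecaster need in order to place the transition state? The forecaster reasoned that the lone pairs on nitrogen and oxygen should stabilise the open chain, and that this help would be gone once their carbons are saturated ring atoms. The forecaster judged that a small ring would be costly to build and that the substituents at both ends of the new bond would add to the cost. The forecaster concluded that the step should run uphill, and that its transition state would therefore be late. The forecaster expected the distance between the two ends to be fairly short there. For the barrier the forecaster assumed a large value for the bare closure, and it reasoned that the lost conjugation and the packed substituents should add somewhat to it.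

How close are the two ends at the saddle point? The calculation gives C6-C4 measuring 2.18 Å at the transition state, and the finished ring has C6-C4 measuring 1.60 Å at the product end of the path. The saddle point carries a single imaginary frequency of 462i cm-1. How far has the bonding gone? A convention is needed here: bond orders are Wiberg bond orders in the IAO basis and charges are IAO charges, at B3LYP-D3(BJ)/def2-SVP. The calculation gives a C6-C4 bond order of 0.45 at the transition state, and C6-C4 has made 48% of its change in bond order. Around the ring it finds a C6-C5 bond order of 1.27, a C2-C5 bond order of 1.53 and a C2-C4 bond order of 1.29. As for the sequence, along the path the bonds change in one stage. Does charge build up at the ends? The calculation finds C6 with a charge of 0.13 e at the reactant end of the path and C4 with a charge of 0.04 e. At the saddle point it finds C6 with a charge of 0.12 e at the transition state and C4 with a charge of 0.03 e.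

How high is the climb? Before any energy, the convention: barriers are counted from the minimum at the reactant end of the path; unless something else is named they are given in electronic energy, in the gas phase, at ωB97M-V/def2-TZVP//B3LYP-D3(BJ)/def2-SVP. The calculation gives a 44.2 kcal/mol barrier in electronic energy above the minimum at the reactant end of the path at ωB97M-V/def2-TZVP//B3LYP-D3(BJ)/def2-SVP in the gas phase. Between the two minima it gives a reaction energy of 10.4 kcal/mol in electronic energy between the minima at the two ends of the path at ωB97M-V/def2-TZVP//B3LYP-D3(BJ)/def2-SVP in the gas phase.

Now the guesses, one at a time. On the height: the blind forecast of 43.0 kcal/mol for the barrier in electronic energy above the minimum at the reactant end of the path at ωB97M-V/def2-TZVP//B3LYP-D3(BJ)/def2-SVP in the gas phase came out 1.2 kcal/mol too low, which counts as a hit. On the new bond: the blind forecast of 2.12 Å for C6-C4 at the transition state came out 0.06 Å too short, which counts as a hit. On the place of the saddle point along the path: the blind forecast that the transition state would be late does not hold: this is a central transition state.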